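Bonds to make and break, read straight off the labels in `O=[C:2]1[CH2:3][C:6](c2ccccc2)=[C:1](C(F)(F)F)[CH2:4][O:5]1>>O=[C:2]=[O:5].FC(F)(F)[C:1]([C:6](c1ccccc1)=[CH2:3])=[CH2:4]`: C3-C2 breaks and C4-O5 breaks, and those two are the only bonds lost outright. As drawn, from left to right, this step is a retro-hetero-Diels-Alder loss of carbon dioxide from a 3,6-dihydro-2-pyranone to a diene.

Notes on the reactant, `O=[C:2]1[CH2:3][C:6](c2ccccc2)=[C:1](C(F)(F)F)[CH2:4][O:5]1`. It is a ring of six atoms; going round, they are C2, C3, C6, C1, C4 and O5, and O5 closes back onto C2. C2 is the carbonyl carbon: its carbonyl oxygen stands outside the ring and carries no label, and C2 is also bonded to the ring oxygen O5, so the ring is a cyclic ester. C3 is a methylene between C2 and C6. C4 is a methylene between C1 and O5. C6 and C1 share the one double bond of the ring.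

The products are carbon dioxide, `O=[C:2]=[O:5]`, and the diene `[CH2:3]=[C:6]([C:1](=[CH2:4])C(F)(F)F)c1ccccc1`. Carbon dioxide is built from C2, O5 and the unlabelled carbonyl oxygen. The diene keeps C3, C6, C1 and C4 as an open chain of four carbons.

Now the bookkeeping for the remaining ring bonds. O5-C2 rises to a double bond, and O5 ends up as the other oxygen of carbon dioxide. C3-C6 rises to a double bond. C1-C4 rises to a double bond. C6-C1 drops to a single bond. So all six ring bonds change: two break, three rise to double bonds, one drops to a single bond. No bond forms between atoms that were apart in the reactant, and no hydrogen moves.

What sits at the reacting atoms, as drawn: C6 bears a phenyl group, and C1 bears a trifluoromethyl group. These two groups stand on neighbouring ring carbons. The phenyl-bearing C6 is bonded to C3, one end of the breaking bond C3-C2. The trifluoromethyl-bearing C1 is bonded to C4, one end of the breaking bond C4-O5. C3 and C4 each carry two hydrogens and become the two methylene ends of the diene, with the phenyl and trifluoromethyl groups on its two inner carbons.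

Energies are electronic, at B3LYP-D3(BJ)/def2-SVP in the gas phase, counted from the minimum at the reactant end of the path; how far a bond has come means the share made of its change in Wiberg bond order between the path's two ends. The barrier comes to 37.4 kcal/mol, the reaction energy to -2.3 kcal/mol. At the saddle point C3-C2 measures 1.76 Å (bond order 0.62) and C4-O5 measures 2.21 Å (bond order 0.26). At the saddle point the two breaking bonds have come 54% of their way on the mean; its class, 409 steps computed alike, has a median of 53%, with eight of ten from 50% to 56%: this step lies inside that span. These steps split at their median reaction energy, -0.4 kcal/mol: the half with the lower reaction energies has its saddle points at a median of 53%, the other half at 54%: within a point of each other: in this class the two halves do not part; this step is of the half with the lower reaction energies. Its class beside two others computed alike, in the order of their median reaction energies; each gives that median and the median of how far the bonds have come at the saddle points: an intramolecular Diels-Alder reaction, 166 steps: -36.3 kcal/mol, 35%; a [2+2] cycloaddition of a ketene with a carbonyl compound to a beta-lactone, 342 steps: -30.7 kcal/mol, 34%; this step's class, 409 steps: -0.4 kcal/mol, 53%. Of every 100 steps of this step's class 0 have the bond in C3-C2's place further along at the saddle point, 100 the one in C4-O5's place, and in 0 the two are level or no call can be made; in this step C4-O5 is the further along. Within 3 points of the median of this step's class: there lie eight of ten or more of its steps, and so much a next step of the class has to allow for.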